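A: To the forecaster only the structures, the bonds that change, the level and the medium were open. Every number of the calculation stayed hidden from it.

B: Then begin with the structures.

A: The drawn step is `C[C:5]1(C)[C:7](=O)[O:3][C@@H:2]1C1OCCO1>>C[C:5](C)=[CH:2]C1OCCO1.O=[C:7]=[O:3]`. The step drawn here, read from left to right, is a loss of carbon dioxide from a beta-lactone ([2+2] cycloreversion to an alkene).

B: What can anyone read off the drawing?

A: The lactone on the left has a four-membered ring. C5 carries two methyl groups, C2 carries the dioxolane ring and C7 carries the carbonyl oxygen. C5 and C2 are joined in the ring, and so are O3 and C7. C5-C7 breaks and C2-O3 breaks. C5-C2 rises to a double bond, and O3-C7 rises to a double bond, which leaves the alkene and carbon dioxide.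

B: Which of the two breaking bonds did the forecaster send ahead, and on what grounds?

A: The forecaster argued from the groups on C5 and C2. It reasoned that positive character at C5 would be stabilised by the two methyl groups, so C5-C7 should stretch first. It reasoned that the dioxolane ring would offer no special stabilisation at C2, so C2-O3 should lag. The forecaster expected C5-C7 to be much longer than C2-O3, with C2-O3 stretched only modestly from its resting length.

B: And the height of the barrier?

A: The forecaster pictured a partial separation of charge, with negative charge on O3 and a cation-like C5. It reasoned that in the gas phase only the alkyl groups would help that separation, and that the barrier would depend on this help.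

B: What overall look did it settle on for the transition state?

A: The forecaster concluded that the transition state should be central, with the alkene not yet formed.

B: Now the calculation. How high is the climb?

A: Barriers are counted from the minimum at the reactant end of the path; unless something else is named they are given in electronic energy, in the gas phase, at ωB97M-V/def2-TZVP//B3LYP-D3(BJ)/def2-SVP. For the step as a whole there is a reaction energy of -12.2 kcal/mol in electronic energy between the minima at the two ends of the path at ωB97M-V/def2-TZVP//B3LYP-D3(BJ)/def2-SVP in the gas phase. For the climb itself the calculation arrives at a barrier in electronic energy above the minimum at the reactant end of the path at ωB97M-V/def2-TZVP//B3LYP-D3(BJ)/def2-SVP in the gas phase that comes to 44.0 kcal/mol. The blind forecast of 38.0 kcal/mol for the barrier in electronic energy above the minimum at the reactant end of the path at ωB97M-V/def2-TZVP//B3LYP-D3(BJ)/def2-SVP in the gas phase was 6.0 kcal/mol too low.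

B: Is that summit a saddle point with one clear motion?

A: Its vibrations show a single imaginary frequency of 779i cm-1. Of the stretching of the two breaking bonds in the imaginary mode, C5-C7 makes up 71%.

B: Take the breaking bonds one at a time, beginning with C5-C7.

A: This bond goes from C5-C7 at 1.54 Å at the reactant end of the path to C5-C7 at 1.80 Å at the transition state. The forecast of 2.25 Å for C5-C7 was 0.45 Å too long.

B: And C2-O3?

A: That bond goes from C2-O3 at 1.46 Å at the reactant end of the path to C2-O3 at 2.14 Å at the transition state. The forecast of 1.85 Å for C2-O3 was 0.29 Å too short.

B: Lengths are one measure. How far has the bonding itself come?

A: By bond order is meant the Wiberg bond order in the IAO basis, by charge the IAO charge, at B3LYP-D3(BJ)/def2-SVP. The two ring bonds that break stand at a bond order of 0.52 for C5-C7 at the transition state and a bond order of 0.20 for C2-O3. The remaining pair shows a bond order of 1.25 for C5-C2 and a bond order of 1.46 for O3-C7.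

B: And measured against the whole change?

A: C5-C7 has covered 42% of the way to its product bond order, and C2-O3 has covered 78% of the way to its product bond order. On average the two breaking bonds stand at 60% of their change in bond order. Along the path the bonds change in one stage, with a synchronicity of 0.71 at the transition state. The blind forecast that the transition state would be central does not hold: this is a late transition state.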